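In `Fc1cccc(/[CH:6]=[CH:8]\[O:9][CH2:2][C:1]#[CH:7])c1>>Fc1cccc([C@H:6]([CH:7]=[C:1]=[CH2:2])[CH:8]=[O:9])c1`, C6 carries a hydrogen and a phenyl ring with a fluorine meta to the point of attachment, and its neighbour C8 carries a hydrogen and O9. The double bond C6-C8 is drawn cis, with the phenyl ring and O9 on the same side. O9 links C8 to the methylene carbon C2, and C2 is joined to C1, the inner carbon of a terminal alkyne whose outer carbon C7 bears one hydrogen. The step drawn here, read from left to right, is a propargyl Claisen-type [3,3]-sigmatropic rearrangement to an allene.

The atoms C6, C8, O9, C2, C1 and C7 make up an open chain in the reactant, with the alkene at one end and the alkyne at the other. These six are the reacting atoms, and at the transition state they form a ring of six atoms. One bond forms and one breaks. C6-C7 forms, joining the two ends of the chain, and O9-C2 breaks, parting the oxygen from the methylene carbon. C8-O9 rises to a double bond, and C6-C8 drops to a single bond. C2-C1 rises to a double bond, and C1-C7 drops from a triple to a double bond. The phenyl ring and its fluorine stand outside this list of changes, and no hydrogen changes its carbon.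

The product is `[CH2:2]=[C:1]=[CH:7][C@H:6]([CH:8]=[O:9])c1cccc(F)c1`. Its new features are an aldehyde at C8 and an allene running from C7 through C1 to a methylene end at C2, both held on C6, which now bears four different groups and is drawn as one configuration.

Geometries from B3LYP-D3(BJ)/def2-SVP; on them electronic energies in the gas phase, barriers from the reactant at its lowest located minimum. At B3LYP-D3(BJ)/def2-SVP this step's barrier is 27.7 kcal/mol, at B3LYP-D3(BJ)/def2-TZVP 26.6 kcal/mol: a move by -1.1 kcal/mol. Among the 177 steps of its class computed alike the median move is -1.1 kcal/mol; between -1.8 kcal/mol and +0.1 kcal/mol lie eight of ten: this step lies inside that span. In eight of ten or more of these steps the class's median, added to the barrier at B3LYP-D3(BJ)/def2-SVP, gave the barrier at B3LYP-D3(BJ)/def2-TZVP to within 1.2 kcal/mol: on a next step of the class computed alike allow for that much. For this step the sum is 26.6 kcal/mol and the barrier at B3LYP-D3(BJ)/def2-TZVP 26.6 kcal/mol: 0.0 kcal/mol apart, within the allowance; with nothing added the two barriers lie 1.1 kcal/mol apart; this step is itself among the 177 steps counted.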